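`FC(F)[N+:5]([CH-:4][CH:7]=[CH2:1])=[CH2:6]`

The bonds to account for are C6-C1, C4-C7, N5-C6 and C7-C1, and the labelled reaction carries all four: `FC(F)[N+:5]([CH-:4][CH:7]=[CH2:1])=[CH2:6]>>FC(F)[N:5]1[CH:4]=[CH:7][CH2:1][CH2:6]1`. As drawn, from left to right, this step is a 1,5-electrocyclisation of a C-vinyl azomethine ylide.

Start with the reactant, `[CH2:1]=[CH:7][CH-:4][N+:5](=[CH2:6])C(F)F`, and draw it as an open chain of five heavy atoms running C6, N5, C4, C7, C1. N5 carries the formal positive charge and has a double bond to C6, a methylene end. C4 carries the formal negative charge, holds one hydrogen and is joined to N5 on one side and C7 on the other. C7 holds one hydrogen and has a double bond to C1, the second methylene end.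

The one substituent on this chain is the difluoromethyl group, and it stands on N5. Its carbon bears two fluorines and one hydrogen. C4, C7, C1 and C6 bear hydrogen and nothing else. The difluoromethyl group stays on N5 on both sides of the arrow, so the bond changes all lie in the chain.

Now the chemistry, as a synthetic chemist would pencil it in. The two ends of the chain have to meet: C6-C1 forms, and that is the one new bond of the step. The remaining changes are bookkeeping along the chain. N5-C6 drops to a single bond. C7-C1 drops to a single bond. C4-C7 rises to a double bond. Nothing breaks outright, as every atom keeps the neighbours it had. The reactant has two double bonds, and the product has one, at a new place.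

The product is `FC(F)[N:5]1[CH:4]=[CH:7][CH2:1][CH2:6]1`, a neutral five-membered ring made of N5, C4, C7, C1 and C6, with both formal charges gone. Walk round it from the nitrogen: N5 is joined to C4, C4 has its double bond to C7, C7 is joined to C1, and C1 and C6 are now two methylene groups side by side, with C6 leading back to N5. N5 now has three single bonds, one of them to the difluoromethyl group.

A bond's progress is the share made of its change in Wiberg bond order from end to end of the path; the energies, electronic, in the gas phase, at B3LYP-D3(BJ)/def2-SVP, count from the minimum at the reactant end of the path. 8.2 kcal/mol is the barrier, -45.6 kcal/mol the reaction energy. At the saddle point C6-C1 measures 2.53 Å (bond order 0.44). 30%: so far the forming bond has come at the saddle point; over 95 steps of the class, computed alike, the median is 31%, and the middle eight tenths run from 30% to 33%: this step lies at the lower edge of that span, within a point of its end. Cut in two at their median reaction energy, -40.9 kcal/mol, these steps stand so: the more downhill half has its saddle points at a median of 31%, the other half at 32%: within a point of each other: in this class the two halves do not part; this step is of the more downhill half. Beside two other classes computed alike, from the most downhill on, each with its median reaction energy and the median of how far the bonds have come at its saddle points: this step's class, 95 steps: -40.9 kcal/mol, 31%; a [2+2] cycloaddition of a ketene with a carbonyl compound to a beta-lactone, 376 steps: -30.4 kcal/mol, 34%; a cheletropic loss of sulfur dioxide from a 3-sulfolene to a diene, 495 steps: +1.0 kcal/mol, 54%. Eight of ten or more of the steps of this step's class keep within 2 points of its median; allow for as much on a next step of the class. At the more reliable ωB97M-V/def2-TZVP the median reaction energy for the cheletropic loss of sulfur dioxide from a 3-sulfolene to a diene would be about +14 kcal/mol in place of +1.0 kcal/mol.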